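`C[C:9]([CH:5]=[CH2:6])=[CH2:3].c1csc([CH:1]=[O:8])c1>>C[C:9]1=[CH:5][CH2:6][C@H:1](c2cccs2)[O:8][CH2:3]1`

`N#C[C:9]([CH:5]=[CH2:6])=[CH2:3].c1csc([CH:1]=[O:8])c1>>N#C[C:9]1=[CH:5][CH2:6][C@@H:1](c2cccs2)[O:8][CH2:3]1`

Read from left to right, both reactions drawn here are of one class: each is a hetero-Diels-Alder reaction of a diene with a heterodienophile.

The partner that stays the same in the methyl member and the cyano member is an aldehyde: a thiophene ring with a formyl group on the ring carbon next to sulfur, where C1 is the carbonyl carbon and O8 its oxygen. The four-carbon chain of the diene also stays the same, with C9-C3 and C6-C5 as its double bonds and C5-C9 as the single bond between them. In both members two bonds form, C6-C1 and C3-O8, and no bond is lost outright. C1-O8, C9-C3 and C6-C5 each drop to a single bond, and C5-C9 rises to a double bond. The one group that is changed sits on C9, an inner carbon of the diene: a methyl group in the methyl member, a cyano group in the cyano member. C9 gains no new bond of its own, and it stands next to C3, a terminal carbon that gains the bond to O8. Each product is a six-membered ring of C1, O8, C3, C9, C5 and C6, a dihydropyran with a double bond at C5-C9. The thiophene ring stands on C1, and the varied group stays on C9.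

The level B3LYP-D3(BJ)/def2-SVP and the gas phase apply to every barrier here; each structure is optimised at B3LYP-D3(BJ)/def2-SVP, and the harmonic frequencies are computed on it at the same level; either member's barrier starts from the separated molecules; a gap is called only where it is larger than 1.0 kcal/mol; a free energy here means 298.15 K and an ideal gas at 1 atm for every molecule; at the saddle point the two molecules move as one: of two molecules' translation and rotation only one molecule's is left, and the free energy counts that loss where the electronic energy does not. For the methyl member the barrier in electronic energy is 22.7 kcal/mol, for the cyano member it is 18.9 kcal/mol, a gap of 3.8 kcal/mol with the cyano member as the lower. The methyl member's barrier stands at 37.1 kcal/mol and the cyano member's at 33.8 kcal/mol in free energy: the two lie 3.3 kcal/mol apart, and the cyano member has the lower barrier. The change from electronic energy to free energy moves the methyl member's barrier by +14.4 kcal/mol and the cyano member's by +14.9 kcal/mol: the gap (the cyano member's barrier less the methyl member's) goes from -3.8 kcal/mol to -3.3 kcal/mol and so moves by 0.5 kcal/mol. Across 509 counted pairs of 516 reactions in this class, barriers move by 15.2 kcal/mol in the median, gaps by 0.4 kcal/mol, each taken without its sign; in eight of ten pairs the gap moves by 0.7 kcal/mol at most; among the 357 pairs with a called gap in electronic energy the order is the same in free energy for 325, the other way round for none and too close to call for 32; this pair is among those counted. For a further pair of this class, what the gap is in electronic energy serves as the estimate in free energy, and eight of ten stay within 0.7 kcal/mol of that; a single barrier is another matter: its median move, 15.2 kcal/mol, is at least twice the gap's, 0.4 kcal/mol; none of these numbers says how accurate the harmonic treatment is. For this pair the gap's move is 0.5 kcal/mol: within the 0.7 kcal/mol that covers eight cases of ten; the pair's order holds: the cyano member has the lower barrier in electronic energy and in free energy.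

How often such an estimate holds was counted on some computed cases of the class; for further cases it may hold less often.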